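`[Rh+:1]<-1<-2<-3<-4([O:3]C(=[O:5])C)(<-[c]5([c-]1([c]2(C)[c]3([c]45C)C)C)C)[N:6](OC)C(=O)c1c(NC(=O)c2oc(cc2)[N+](=O)[O-])sc([cH:4]1)CC`

Both sides of this step keep the same frame: the carbon ring with its methyl groups on Rh1, N6 with its methoxy group on Rh1, and the thiophene with its ethyl group and its amide arm to the nitrofuran. Here is the step: `[Rh+:1]<-1<-2<-3<-4([O:3]C(=[O:5])C)(<-[c]5([c-]1([c]2(C)[c]3([c]45C)C)C)C)[N:6](OC)C(=O)c1c(NC(=O)c2oc(cc2)[N+](=O)[O-])sc([cH:4]1)CC>>[Rh+:1]<-1<-2<-3<-45(<-[O:3]=C(C)[OH:5])(<-[c]6([c]4([c]1(C)[c-]2([c]63C)C)C)C)[N:6](OC)C(=O)c1[c:4]5c(CC)sc1NC(=O)c1oc([N+](=O)[O-])cc1`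

The neural network potential OrbMol v2 provided structures and energies. The ligands on Rh1 at the start include pentamethylcyclopentadienyl and acetate. The step is a carbon-hydrogen cleavage at rhodium in which a bound carboxylate takes the hydrogen. By the drawing, Rh1-C4 and H4-O5 form, and C4-H4 breaks. The whole is neutral, as the charges drawn on the metal and on its ring cancel.

On the left, O3 holds the acetate on Rh1 and O5 hangs free. C4 carries H4 and sits between the carbon bearing the ethyl group and the carbon bearing the carbonyl of N6. On the right, the metal, N6, that carbonyl carbon and the thiophene carbons close a new ring, and acetic acid sits on Rh1 through O3.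

The drawing leaves some things open. How far does Rh1 stand from C4 at the start? Does the hydrogen travel in a straight line? Does N6 keep its grip on the metal throughout? What does the passage cost?

Take the shape first. At the start C4 touches Rh1, though the drawing shows no bond. Rh1-C4 goes from 2.56 Å in the reactant form to 2.20 Å in the transition structure and to 2.05 Å in the product form. C4-H4 moves from 1.09 Å in the reactant form to 1.34 Å in the transition structure. At the saddle point H4-O5 is 1.32 Å, in the product form 0.99 Å. The angle C4-H4-O5 is 168° in the transition state. Rh1-N6 is 2.05 Å in the reactant form, 2.04 Å at the saddle point and 2.05 Å in the product form. The angle N6-Rh1-C4 is 77° at the transition state and 78° in the product form. Rh1-O3 passes from 2.08 Å through 2.12 Å at the saddle point to 2.20 Å. At the saddle point the angle O3-Rh1-C4 comes to 101°.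

Now the energies. OrbMol v2 aims to copy ωB97M-V/def2-TZVPD; a small network taught at this level on similar steps corrected its electronic energies. The electronic energies include no zero-point energy, and a hydrogen moves in this step. The measure is gas-phase electronic energy, from the starting form. The step faces a 12.4 kcal/mol barrier. The path was traced from a single starting conformer. Counted from the start, the final form is 1.6 kcal/mol higher. The ledger closes with 10.8 kcal/mol for the reverse step. Opening the carboxylate chelate comes before this step and is not in the barrier.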